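What must be known before anyone can judge this step, `c1cc2[nH]cc(C3CC[N:4](CC=3)Cc3c(F)cc(OCC(NO)=O)cc3)c2cc1C.[CH3:3][Br:7]>>Cc1ccc2[nH]cc(C3=CC[N@@+:4](Cc4ccc(OCC(=O)NO)cc4F)([CH3:3])CC3)c2c1.[Br-:7]`? The forecaster reasoned that two neutral partners would become an ion pair of quaternary ammonium cation and bromide anion. It expected those developing charges to weigh on the barrier. What could offset that cost? The forecaster judged N4 a good nucleophile. Its alkyl substituents should donate electron density and should help with the positive charge. The fluorinated benzyl group should have only a small effect on the nitrogen lone pair. Bromide should be a good leaving group. The large framework should serve the charge-separated transition state better than a small amine would. The forecaster concluded that these points together would set the barrier.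

What, then, of the two changing bonds? The forecaster expected the carbon-bromine bond to be clearly stretched at the transition state. It expected the forming N4-C3 bond to be substantially formed there but longer than in the product.

Now to what can be checked. The step is a halide displacement at carbon by a tertiary amine. The neural network potential OrbMol v2 yielded energies and coordinates. The scale is gas-phase electronic energy, from the complex of both partners, save where noted.

How large is the barrier, then? The calculation yields a barrier of 25.5 kcal/mol. The blind forecast of 16.0 kcal/mol for the barrier ended up 9.5 kcal/mol too low. The path was followed from a single starting conformer.

What does the transition state look like around the methyl carbon? The angle through C3 is the quantity to ask for, and the optimised structure shows N4-C3-Br7 at 177° at the saddle. Bond orders are the next thing a sceptic would want to see. GFN2-xTB yielded charges and Wiberg bond orders. The calculation assigns a C3-Br7 bond order of 0.56 in the transition state beside an N4-C3 bond order of 0.37.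

Lengths are the final question, and a length at the transition state means little until it has a reference beside it. For the breaking bond, the computed structures have a C3-Br7 distance of 1.94 Å at the reactant end and C3-Br7 measuring 2.46 Å at the saddle point. The guess of 2.47 Å for C3-Br7 proved 0.01 Å too long. The forming bond comes out with N4-C3 of length 1.50 Å at the path's end and N4-C3 measuring 1.97 Å in the transition state. The forecast of 2.10 Å for N4-C3 proved 0.13 Å too long. The potential was trained to match ωB97M-V in def2-TZVPD.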